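Student: In `c1(C[N:1]2CCC(CC2)(F)F)sc2c(c1)c(N)nc(n2)-c1occc1.[CH3:5][Cl:7]>>s1c(C[N+:1]2([CH3:5])CCC(F)(F)CC2)cc2c1nc(nc2N)-c1occc1.[Cl-:7]`, what has to change, and how high is the barrier?

Tutor: Two bonds are at stake: N1-C5 forms and C5-Cl7 breaks. What happens here is an SN2 attack on an alkyl halide by a tertiary amine.

Now look at what sits on those atoms. The substrate holds a saturated six-membered ring with two fluorines on the carbon opposite its nitrogen. That nitrogen is N1, and it has three carbon neighbours: two in that ring and a methylene carbon joined to a thiophene ring. The thiophene is fused to a pyrimidine ring that bears an amino group and a furan ring. C5 is the methyl carbon of the chloromethane, with three hydrogens and Cl7 on it. In the product, N1 carries four carbons and a positive formal charge, and Cl7 stands alone as chloride.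

That raises some questions. How close are N1 and C5 in the transition structure, and how stretched is C5-Cl7? How much bonding does each of them show there? How do the three atoms line up? Which partner gives electrons?

In the calculation, the transition state shows lengths of 1.97 Å for N1-C5 and 2.33 Å for C5-Cl7 in the transition structure. For comparison, the chloromethane has C5-Cl7 of length 1.79 Å in the path's first minimum, and the product has N1-C5 of length 1.50 Å at the end of the path.

For the bonding itself, GFN2-xTB provided charges and Wiberg bond orders. The transition state has an N1-C5 bond order of 0.40 in the transition structure and a C5-Cl7 bond order of 0.52. The three atoms line up with an angle N1-C5-Cl7 of 167° at the saddle point. As for the electrons, the substrate has given up charge at the saddle point, and the chloromethane has taken up charge at the saddle point.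

That leaves the height of the step. OrbMol v2 (a neural network potential) supplied structures and energies. For the energy, the scale is gas-phase electronic energy, from the isolated molecules, unless noted. The calculation gives the step a 24.0 kcal/mol barrier. The barrier belongs to a single initial conformer. The potential mimics ωB97M-V with def2-TZVPD.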